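Which groups sit on or next to the reacting atoms? To answer that, you need the step as drawn: `CC(C)(C)[C:7]1=[CH:6][CH2:4]C[CH2:9]1>>CC(C)(C)[C:7]1=[CH:9]C[CH:4]=[CH:6]1.[H][H]`. Start on the left. The reactant is a cyclopentene: a ring of five carbon atoms with one double bond. That double bond joins C6 and C7. What does C7 carry? A tert-butyl group, and no hydrogen. C6 carries a single hydrogen and stands beside C7 in the ring. Now look at the two ring carbons on either side of that double bond: C4 is bonded to C6, and C9 is bonded to C7. Each of them is a methylene carbon with two hydrogens. H4 is one of the pair on C4, and H9 is one of the pair on C9. Where does that leave the tert-butyl group? On C7, directly next to C9 and C6. C4 carries only hydrogens, and it stands two bonds from C7, by way of C6. The fifth ring atom, unlabelled, is a methylene carbon between C4 and C9, and it keeps both its hydrogens on the right-hand side.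

As drawn, from left to right, this step is a loss of dihydrogen from a five-membered ring (a 1,4-elimination across the ring).

So what has to change? Follow the two named hydrogens. H4-C4 breaks and C9-H9 breaks, and H4-H9 is the new bond: two bonds break, one forms, and the two hydrogens leave as one molecule of dihydrogen. And what becomes of the carbon ring? It stays a ring of the same atoms, while its bonds rearrange. C4-C6 rises to a double bond. C7-C9 rises to a double bond. C6-C7 drops to a single bond. Count the hydrogens on the right-hand side and you find one each on C4, C6 and C9. The ring product is `CC(C)(C)[C:7]1=[CH:9]C[CH:4]=[CH:6]1`, a cyclopentadiene. The tert-butyl group still stands on C7, and C7 is still a doubly bonded carbon, now with C9 as its partner in place of C6.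

Energies are electronic, at B3LYP-D3(BJ)/def2-SVP in the gas phase, counted from the minimum at the reactant end of the path; how far a bond has come means the share made of its change in Wiberg bond order between the path's two ends. 60.9 kcal/mol up to the saddle point, +31.0 kcal/mol from end to end of the path. At the saddle point H4-H9 measures 0.98 Å (bond order 0.49), H4-C4 measures 1.58 Å (bond order 0.39) and C9-H9 measures 1.58 Å (bond order 0.39). The 128 steps of its class, computed alike, have a median of 47% for how far the three forming and breaking bonds have come at the saddle point, and eight of ten lie between 45% and 55%; here it is 55% on the mean: this step lies at the upper edge of that span, within a point of its end. Halved at the median of their reaction energies, +10.1 kcal/mol, these steps show a median of 45% at the saddle points of the less uphill half and of 48% in the other half: in this class the bonds have come less far at the saddle points of the less uphill steps; this step is of the more uphill half. Three classes, computed alike and ordered by their median reaction energies, each with that median and, behind it, the median of how far the bonds have come at its saddle points: a 1,3-dipolar cycloaddition of an azimine to an alkyne, 158 steps: -51.5 kcal/mol, 30%; a [2+2] cycloaddition of a ketene with a carbonyl compound to a beta-lactone, 342 steps: -30.7 kcal/mol, 34%; this step's class, 128 steps: +10.1 kcal/mol, 47%. In this step's class the bonds have come within 8 points of the class's median in eight of ten or more of the steps: so much to allow for on a next step of the class; less far the less uphill that next step is.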